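A: Here is the step: `C[C@H:1]1[CH2:8][C:4](C(F)F)=[N:2]1>>C/[CH:1]=[N:2]\[C:4](C(F)F)=[CH2:8]`. C8-C1 breaks. C8-C4 rises to a double bond, N2-C1 rises to a double bond, and C4-N2 drops to a single bond. No new bond forms between atoms that were apart.

B: What does the drawn reactant look like around those atoms?

A: It has a four-membered ring of C1, C8, C4 and N2. C1 is a stereocentre and carries the methyl group and one hydrogen. C8 is a methylene carbon, and C4 carries the difluoromethyl group. In the product the chain is open: the methyl group stays on C1, the difluoromethyl group stays on C4, and C8 is a methylene end.

B: So what is the name for this change?

A: As drawn, from left to right, this step is a four-electron ring opening of a 1-azetine.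

B: Then take the saddle point. How long is C8-C1 there, and what have the other three bonds done by that stage? Does C8-C1 stretch alone, or do the others move with it?

A: By bond order is meant the Wiberg bond order in the IAO basis, by charge the IAO charge, at B3LYP-D3(BJ)/def2-SVP. The path starts with C8-C1 at 1.56 Å at the reactant end of the path, and the saddle point has C8-C1 at 2.16 Å at the transition state. That structure shows a bond order of 0.55 for C8-C1, and C8-C1 has made 46% of its change in bond order. The other three bonds there show a bond order of 1.34 for C8-C4, a bond order of 1.34 for N2-C1 and a bond order of 1.53 for C4-N2.

B: Where does that put the structure between the two ends, and is anything hiding along the way?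

A: The saddle point is central. The path has a single stage.

B: The bond that opens joins two carbons with different neighbours: C1 is bonded to N2, and C8 is bonded to C4. Does charge collect at either end as they part?

A: The two ends start with a charge of -0.30 e on C8 at the reactant end of the path and a charge of 0.03 e on C1. Next come a charge of -0.35 e on C8 at the transition state and a charge of 0.08 e on C1.

B: How high is the climb, and where does the step end?

A: Unless something else is named, an energy here is an electronic energy at ωB97M-V/def2-TZVP on geometries from B3LYP-D3(BJ)/def2-SVP in the gas phase, and a barrier is counted from the reactant at its lowest located minimum. The climb comes out as a barrier of 41.5 kcal/mol in electronic energy above the reactant at its lowest located minimum at ωB97M-V/def2-TZVP//B3LYP-D3(BJ)/def2-SVP in the gas phase. The step ends with a reaction energy of -2.6 kcal/mol in electronic energy between the separate, relaxed molecules of the two sides at ωB97M-V/def2-TZVP//B3LYP-D3(BJ)/def2-SVP in the gas phase.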